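Which bonds have to be made and broken in `C/[N:7]=[CH:2]/[N-:8][N+:1]#[C:6]c1ccc(Br)cc1>>C[n:7]1[cH:2][n:8][n:1][c:6]1-c1ccc(Br)cc1`, and what barrier does the calculation give for this step?

As drawn, from left to right, this step is a ring closure of an N-imidoyl nitrile imine to a 4H-1,2,4-triazole.

C6-N7 is the one bond that has to be made, and none has to be broken. The reactant is an open chain of five atoms with N7 and C6 at its ends. N7 carries a methyl group and is double-bonded to C2, which bears one hydrogen. C2 is singly bonded to N8, the atom with the formal negative charge. N8 is joined to N1, the atom with the formal positive charge, and N1 is triple-bonded to C6. C6 bears a para-bromophenyl group. When C6-N7 forms, a five-membered ring closes. In the drawn product, C2-N7 drops to a single bond, N8-C2 rises to a double bond, and C6-N1 drops from a triple to a double bond. The formal charges are gone. N7 is now bonded to three carbons, the methyl carbon among them, and C6 bears N1, N7 and the aryl group.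

Geometries from B3LYP-D3(BJ)/def2-SVP; on them electronic energies in the gas phase, barriers from the reactant at its lowest located minimum. The barrier of this step: 7.7 kcal/mol at B3LYP/def2-SVP; 6.0 kcal/mol at B3LYP-D3(BJ)/def2-SVP; the move, -1.7 kcal/mol. In its class, 65 steps computed alike, the same change comes to -1.5 kcal/mol in the median and to between -1.7 kcal/mol and -1.1 kcal/mol in eight of ten: this step lies at the lower edge of that span. The barrier at B3LYP-D3(BJ)/def2-SVP of a next step computed alike is estimated by its barrier at B3LYP/def2-SVP with the class's median added, give or take 0.4 kcal/mol: no fewer than eight of ten counted steps lay within the allowance. This step's own barriers, 7.7 kcal/mol at B3LYP/def2-SVP and 6.0 kcal/mol at B3LYP-D3(BJ)/def2-SVP, differ by 1.7 kcal/mol; adding the median gives 6.2 kcal/mol and leaves 0.2 kcal/mol: within the allowance. This step is itself among the 65 steps counted.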